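`CC1(C)C[C@H:7]2[N:1]=[N:2][C@@H:3]1[CH:4]=[N:5]2>>CC1(C)C[CH:7]=[N:5][CH:4]=[CH:3]1.[N:2]#[N:1]`

`C[C@@]1(S(C)(=O)=O)C[C@@H:7]2[N:1]=[N:2][C@H:3]1[CH:4]=[N:5]2>>C[C@@]1(S(C)(=O)=O)C[CH:7]=[N:5][CH:4]=[CH:3]1.[N:2]#[N:1]`

Each of the two reactions drawn here, read from left to right, is a retro-Diels-Alder loss of dinitrogen from the bridged adduct of an azine and an alkene or allene.

Both the methyl member and the methylsulfonyl member start from the same bridged skeleton: two bridgehead carbons joined by three bridges of two atoms each. The bridgeheads are C3 and C7. One bridge is N1 and N2, joined by a double bond. A second bridge is C4 and N5, also joined by a double bond, with C4 bound to C3 and N5 bound to C7. The third is a saturated pair of carbons: a methylene group on C7 and a quaternary carbon on C3.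

In both reactions two bonds break, C3-N2 and N1-C7, and N1 and N2 leave as dinitrogen. C3-C4 rises to a double bond, C7-N5 rises to a double bond, N1-N2 rises to a triple bond, and N5-C4 drops to a single bond. The other product is a single ring of six atoms, one of them nitrogen.

The one change is on the quaternary carbon. In the methyl member that carbon carries two methyl groups; in the methylsulfonyl member, a methylsulfonyl group, bound through sulfur, replaces one of them. This carbon neither gains nor loses a bond. It stands next to C3, an atom that loses its bond to N2, and the methylene group lies between it and C7.

Two barriers that lie 1.0 kcal/mol or less apart count as too close to call; the numbers compared are electronic energies in the gas phase; either member's barrier starts from the reactant at its lowest located minimum; the energies at both levels rest on the geometries optimised at B3LYP-D3(BJ)/def2-SVP.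

For the methyl member the barrier at B3LYP-D3(BJ)/def2-SVP is 8.2 kcal/mol, for the methylsulfonyl member it is 10.2 kcal/mol: the methyl member has the lower barrier, by 2.0 kcal/mol.

The methyl member's barrier stands at 11.7 kcal/mol and the methylsulfonyl member's at 14.3 kcal/mol at ωB97M-V/def2-TZVP: the methyl member has the lower barrier, by 2.6 kcal/mol.

With the change of level the methyl member's barrier moves by +3.5 kcal/mol and the methylsulfonyl member's by +4.1 kcal/mol; taken as the methylsulfonyl member's barrier less the methyl member's, the gap is +2.0 kcal/mol at B3LYP-D3(BJ)/def2-SVP and +2.6 kcal/mol at ωB97M-V/def2-TZVP, a move of 0.6 kcal/mol.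

Across 416 counted pairs of 385 reactions in this class, the sizes of the moves have these medians: 3.4 kcal/mol for a barrier, 0.2 kcal/mol for a gap; for eight of ten gaps the move is 0.4 kcal/mol or less; 71 of the pairs have a gap that is called at B3LYP-D3(BJ)/def2-SVP: at ωB97M-V/def2-TZVP the order is kept in 56 of these, turned round in none and too close to call in 15; the class's count takes in this pair too.

Where a further pair of the class comes in, what the gap is at B3LYP-D3(BJ)/def2-SVP serves as the estimate at ωB97M-V/def2-TZVP, and eight of ten stay within 0.4 kcal/mol of that; a barrier by itself moves by 3.4 kcal/mol in the median, at least twice as far as a gap (0.2 kcal/mol); these numbers leave aside how near either level comes to the truth.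

For this pair the gap's move is 0.6 kcal/mol: beyond the 0.4 kcal/mol that covers eight cases of ten; the pair's order holds: the methyl member has the lower barrier at B3LYP-D3(BJ)/def2-SVP and at ωB97M-V/def2-TZVP.

How often such an estimate holds was counted on some computed cases of the class; for further cases it may hold less often.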